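How do the four computed paths by which one dipole and one alkene join to a five-membered ring compare in barrier, and what goes along with the barrier?

All four paths start from the same two molecules, the dipole `C[N+:4](=[CH2:6])[N-:2]C(=O)C(F)(F)F` and the alkene `CO/[CH:7]=[CH:9]/C`, and they differ in which ends meet and in the shape of the approach. In the dipole, N4 is the middle atom: it bears a methyl group and the formal positive charge, and it is double-bonded to the methylene carbon C6. N2, at the other end, bears the formal negative charge and the trifluoroacetyl group. In the alkene, C7 bears the methoxy group and C9 bears the methyl group.

The two ends of the dipole can meet the two alkene carbons in two ways. In `C[N+:4](=[CH2:6])[N-:2]C(=O)C(F)(F)F.CO/[CH:7]=[CH:9]/C>>CO[C@H:7]1[CH2:6][N:4](C)[N:2](C(=O)C(F)(F)F)[C@@H:9]1C`, C6-C7 forms and N2-C9 forms, and the methyl-bearing carbon ends up on N2 in `CO[C@H]1CN(C)N(C(=O)C(F)(F)F)[C@@H]1C`. In `C[N+:4](=[CH2:6])[N-:2]C(=O)C(F)(F)F.CO/[CH:7]=[CH:9]/C>>CO[C@H:7]1[N:2](C(=O)C(F)(F)F)[N:4](C)[CH2:6][C@@H:9]1C`, C6-C9 forms and N2-C7 forms, and the methyl-bearing carbon ends up on C6 in `CO[C@@H:7]1[C@@H:9](C)[CH2:6][N:4](C)[N:2]1C(=O)C(F)(F)F`. Call these the nitrogen pair and the carbon pair, after the atom that receives the methyl-bearing carbon. Each pair comes in two shapes, exo and endo, with methyl as the reference group on the alkene, and the two shapes of a pair share their bonds and their product. On each path C6-N4 drops to a single bond and C7-C9 drops to a single bond.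

Three questions stand open. How far has each new bond come at each transition state? How high is each barrier? And does the reaction energy go along with the barrier?

In what follows, by bond order is meant the Wiberg bond order in the IAO basis, at B3LYP-D3(BJ)/def2-SVP. Begin with the exo shape of the nitrogen pair, where the optimised structure has lengths of 2.12 Å for C6-C7 and 2.32 Å for N2-C9 at the transition state of the exo methyl-bearing carbon at nitrogen path. In bond order, C6-C7 has made 42% of its change in bond order, and N2-C9 has made 26% of its change in bond order. The endo shape of the nitrogen pair comes to lengths of 2.10 Å for C6-C7 and 2.22 Å for N2-C9 at the transition state of the endo methyl-bearing carbon at nitrogen path. In bond order, C6-C7 has made 44% of its change in bond order, and N2-C9 has made 31% of its change in bond order.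

Then the carbon pair, with its other bonds. The endo shape has lengths of 1.98 Å for C6-C9 and 2.70 Å for N2-C7 at the transition state of the endo methyl-bearing carbon at carbon path. Here C6-C9 has made 52% of its change in bond order, and N2-C7 has made 13% of its change in bond order. The exo shape has lengths of 2.00 Å for C6-C9 and 2.62 Å for N2-C7 at the transition state of the exo methyl-bearing carbon at carbon path. Here C6-C9 has made 49% of its change in bond order, and N2-C7 has made 14% of its change in bond order.

Now the energies: here the level is ωB97M-V/def2-TZVP//B3LYP-D3(BJ)/def2-SVP in the gas phase, energies are told in electronic energy and a barrier is measured from the separated molecules, save where something else is named. The calculation places the four paths as follows, in rising order of the barrier in electronic energy above the separated molecules at ωB97M-V/def2-TZVP//B3LYP-D3(BJ)/def2-SVP in the gas phase: the exo methyl-bearing carbon at carbon path, 4.4 kcal/mol; the endo methyl-bearing carbon at carbon path, 8.4 kcal/mol; the exo methyl-bearing carbon at nitrogen path, 14.3 kcal/mol; the endo methyl-bearing carbon at nitrogen path, 17.3 kcal/mol. Inside the carbon pair, the barrier in electronic energy above the separated molecules at ωB97M-V/def2-TZVP//B3LYP-D3(BJ)/def2-SVP in the gas phase of the endo methyl-bearing carbon at carbon path lies 4.0 kcal/mol above that of the exo methyl-bearing carbon at carbon path. As to the two shapes at carbon, the exo methyl-bearing carbon at carbon path is favoured over the endo methyl-bearing carbon at carbon path, of the paths computed. Across the two ways of joining, the barrier in electronic energy above the separated molecules at ωB97M-V/def2-TZVP//B3LYP-D3(BJ)/def2-SVP in the gas phase of the exo methyl-bearing carbon at nitrogen path lies 9.9 kcal/mol above that of the exo methyl-bearing carbon at carbon path. The spread of the series comes to a range of 12.9 kcal/mol between the lowest and the highest value of the barrier in electronic energy above the separated molecules at ωB97M-V/def2-TZVP//B3LYP-D3(BJ)/def2-SVP in the gas phase in the series.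

What sets the transition states apart? As for their place on the path, the transition state is early in all four paths. Which new bond has come further on each path? For the carbon pair, at the transition state of the exo methyl-bearing carbon at carbon path, N2-C7 is less advanced than C6-C9, and at the transition state of the endo methyl-bearing carbon at carbon path, C6-C9 is further along than N2-C7. For the nitrogen pair, at the transition state of the exo methyl-bearing carbon at nitrogen path, N2-C9 is less advanced than C6-C7.

Now the two products. The paths line up like this, in rising order of the reaction energy in electronic energy between the separate, relaxed molecules of the two sides at ωB97M-V/def2-TZVP//B3LYP-D3(BJ)/def2-SVP in the gas phase: the endo methyl-bearing carbon at carbon path, -49.3 kcal/mol, and the exo methyl-bearing carbon at carbon path, -49.3 kcal/mol, about the same; the endo methyl-bearing carbon at nitrogen path, -43.9 kcal/mol, and the exo methyl-bearing carbon at nitrogen path, -43.9 kcal/mol, about the same. Does the reaction energy go along with the barrier here?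

Among the four paths, in every pair that differs in both, the lower barrier in electronic energy above the separated molecules at ωB97M-V/def2-TZVP//B3LYP-D3(BJ)/def2-SVP in the gas phase goes with the lower reaction energy between the separate, relaxed molecules of the two sides; in two further pairs the barrier differs though the reaction energy does not.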